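`CC(C)/[CH:4]=[S+:8]/[O-:9].c1cncc(C[C:2]#[CH:3])c1`

The sulfine carries its reacting carbon C4 between a hydrogen and an isopropyl group. C4 is doubly bonded to S8, which holds the formal positive charge, and S8 is singly bonded to O9, which holds the formal negative charge. In the alkyne, the terminal carbon C3 carries a hydrogen, and the inner carbon C2 carries a methylene group that links the triple bond to a pyridine ring. The reaction as drawn is `CC(C)/[CH:4]=[S+:8]/[O-:9].c1cncc(C[C:2]#[CH:3])c1>>CC(C)[C@@H:4]1[S:8][O:9][C:2](Cc2cccnc2)=[CH:3]1`. As drawn, from left to right, this step is a 1,3-dipolar cycloaddition of a sulfine (a thiocarbonyl oxide) to an alkyne.

Two bonds form: C4-C3 joins the carbon bearing the isopropyl group to the terminal alkyne carbon, and O9-C2 joins the oxygen to the carbon bearing the methylene group. C4-S8 drops to a single bond, and C3-C2, a triple bond in the alkyne, is drawn as a double bond in the product. S8 and O9 are bonded on both sides of the arrow. The product is a neutral five-membered ring of C4, S8, O9, C2 and C3 in which both formal charges have gone, and C4 is a stereocentre bearing hydrogen, the isopropyl group, S8 and C3. The structures leave open where on the path the transition state stands, how high it lies and how the energy stands beyond it.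

Throughout what comes, the level is B3LYP-D3(BJ)/def2-SVP in the gas phase and the energies are given in electronic energy, unless something else is named; a barrier is counted from the complex of the two partners. In addition, the bond orders are of Wiberg's kind, in the IAO basis and the charges are IAO charges. Along the path, the atoms to watch are C4 with C3 and O9 with C2. 1% into the stretch of the path in which the bonds change, the electronic energy at B3LYP-D3(BJ)/def2-SVP in the gas phase stands at 14.6 kcal/mol above the complex of the two partners; C4-C3 is 2.60 Å long (bond order 0.06), O9-C2 is 2.62 Å long (0.05). Where does the transition state lie? The transition state comes at 36% of the stretch of the path in which the bonds change. How far have the two forming bonds changed at that point? The two forming bonds have made 29% of their change in bond order at the transition state, on average: by that measure (under 40% early, over 60% late) it is early; where it lies on the way, in per cent of the stretch, is another measure. How high is the transition state? The calculation finds a 21.9 kcal/mol barrier in electronic energy above the complex of the two partners at B3LYP-D3(BJ)/def2-SVP in the gas phase. Beside it stands a 27.8 kcal/mol barrier in electronic energy above the complex of the two partners at ωB97M-V/def2-TZVP//B3LYP-D3(BJ)/def2-SVP in the gas phase. Along the path the bonds change in one stage.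

The atoms to read next are again C4, C3, O9 and C2. 51% into the stretch of the path in which the bonds change, the electronic energy at B3LYP-D3(BJ)/def2-SVP in the gas phase stands at 17.6 kcal/mol above the complex of the two partners; C4-C3 is 1.96 Å long (bond order 0.63), O9-C2 is 2.11 Å long (0.43). At 51% of that stretch the path is not yet at its end: the energy there lies 74.2 kcal/mol above the minimum at the product end of the path. The calculation gives a reaction energy of -56.6 kcal/mol in electronic energy between the minima at the two ends of the path at B3LYP-D3(BJ)/def2-SVP in the gas phase. Oxidised sulfur needs a larger basis than def2-SVP. With the geometries unchanged, a better level, ωB97M-V/def2-TZVP, gives this step a reaction energy of -48.1 kcal/mol.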